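What exactly is "the barrier" of a step, when one saddle point can be quoted with several numbers?

Start with what the structures demand. Read the labels in `C[c:9]1nc[cH:3][n:1][n:8]1.CO[C:5]#[CH:6]>>CO[c:5]1[c:9](C)nc[cH:3][cH:6]1.[N:1]#[N:8]`: C9-C5 and C3-C6 form, C9-N8 and N1-C3 break. That makes two bonds formed and two broken. C9 carries the methyl group, C5 carries the methoxy group, and C3 and C6 each bear a hydrogen. N1 and N8, neighbours in the six-membered ring on the left, end up as the dinitrogen molecule on the right. The six-membered ring of the product holds C5, C9, C3 and C6, and the third nitrogen of the starting ring stays in it.

The step drawn here, read from left to right, is a Diels-Alder reaction of a triazine or pyridazine with an alkyne in which dinitrogen leaves in the same kinetic step. From the saddle point the path followed at this level leads down to the aromatic ring and dinitrogen and passes the bicyclic adduct's geometry without stopping at a minimum.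

Now to your question. Four things are open. How high does the saddle point stand? How far does that figure move when the level changes on the same geometries? What does a continuum solvent do to it? And where does the step end?

A barrier needs a stated kind of energy, a zero, a level and a medium. Before any number comes the convention: unless something else is named, an energy here is an electronic energy at ωB97M-V/def2-TZVP on geometries from B3LYP-D3(BJ)/def2-SVP in the gas phase, and a barrier is counted from the separated molecules. On that footing the climb to the saddle point comes out as a 23.4 kcal/mol barrier at ωB97M-V/def2-TZVP//B3LYP-D3(BJ)/def2-SVP in the gas phase, in electronic energy, above the separated molecules.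

Now keep the geometries and swap the level. With the saddle point and the minima on both sides kept as optimised at B3LYP-D3(BJ)/def2-SVP, the barrier in electronic energy above the separated molecules in the gas phase comes to 19.6 kcal/mol at B3LYP-D3(BJ)/def2-SVP, 16.9 kcal/mol at PBE0-D3(BJ)/def2-SVP, 23.3 kcal/mol at ωB97X-D/def2-SVP and 23.4 kcal/mol at ωB97M-V/def2-TZVP. All four numbers belong to one and the same saddle point.

The level that produced the geometries serves as the reference for two shifts. Set against B3LYP-D3(BJ)/def2-SVP, PBE0-D3(BJ)/def2-SVP//B3LYP-D3(BJ)/def2-SVP lowers the barrier, counted from the separated molecules, by 2.7 kcal/mol, both in electronic energy in the gas phase. In the same terms, set against B3LYP-D3(BJ)/def2-SVP, ωB97X-D/def2-SVP//B3LYP-D3(BJ)/def2-SVP raises the barrier, counted from the separated molecules, by 3.7 kcal/mol, both in electronic energy in the gas phase.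

Last come the continuum models, two for each of two solvents. Going from the gas phase to a conductor-like polarizable continuum model of acetonitrile at B3LYP-D3(BJ)/def2-SVP, in electronic energy, moves the barrier, counted from the separated molecules, by 1.0 kcal/mol, which counts as about the same. Beside it, going from the gas phase to the SMD (solvation model based on density) continuum model of acetonitrile at B3LYP-D3(BJ)/def2-SVP, in electronic energy, raises the barrier, counted from the separated molecules, by 1.5 kcal/mol. Then the other solvent: going from the gas phase to a conductor-like polarizable continuum model of toluene at B3LYP-D3(BJ)/def2-SVP, in electronic energy, moves the barrier, counted from the separated molecules, by 0.6 kcal/mol, which counts as about the same. Beside that, going from the gas phase to the SMD (solvation model based on density) continuum model of toluene at B3LYP-D3(BJ)/def2-SVP, in electronic energy, raises the barrier, counted from the separated molecules, by 1.7 kcal/mol.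

That leaves the end of the path, with the aromatic ring and dinitrogen formed. The step has a reaction energy of -101.8 kcal/mol at B3LYP-D3(BJ)/def2-SVP in the gas phase, in electronic energy, between the minima at the two ends of the path. The step has a reaction energy of -105.2 kcal/mol at ωB97M-V/def2-TZVP//B3LYP-D3(BJ)/def2-SVP in the gas phase, in electronic energy, between the minima at the two ends of the path.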